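`[CH2:5]=[N+:2]=[N-:8].Clc1cccc(C[C:9]#[CH:6])c1`

Which bonds have to be made and broken among C5, N8, C6 and C9 in `[CH2:5]=[N+:2]=[N-:8].Clc1cccc(C[C:9]#[CH:6])c1>>Clc1cccc(C[C:9]2=[CH:6][N:8]=[N:2][CH2:5]2)c1`?

As drawn, from left to right, this step is a 1,3-dipolar cycloaddition of a diazo compound to an alkyne.

Two bonds form, C5-C9 and N8-C6, and no bond breaks. C5-N2 drops to a single bond, and the triple bond C9-C6 drops to a double bond.

What are the two molecules on the left? One is diazomethane. C5 carries two hydrogens and a double bond to N2, N2 carries the positive formal charge and a double bond to N8, and the terminal atom N8 carries the negative formal charge. The other is a terminal alkyne. C6 carries one hydrogen, and C9 carries a methylene group that links it to a benzene ring, where a chlorine atom stands meta to that methylene group.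

What stands on the right? There is one molecule, free of formal charges, in which C5, N2, N8, C6 and C9 make up a ring of five atoms. C5 is the ring's methylene carbon, N2 and N8 share a double bond, and the substituent on C9 is the methylene group with its chlorinated benzene ring.

A reaction energy is the difference between the separate, relaxed molecules of the two sides; both levels are run on one set of geometries, from B3LYP-D3(BJ)/def2-SVP; the energies are electronic, in the gas phase.

For this step the calculation gives a reaction energy of -55.1 kcal/mol at B3LYP-D3(BJ)/def2-SVP and of -56.8 kcal/mol at ωB97M-V/def2-TZVP; that is a shift of -1.7 kcal/mol.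

Over 479 counted steps of this class, the shift has a median of -2.4 kcal/mol, eight of ten from -4.2 kcal/mol to -0.6 kcal/mol; among those counted, this step lies inside that span.

Given a further step of the class, the class's rule gives that step's reaction energy at ωB97M-V/def2-TZVP as the one at B3LYP-D3(BJ)/def2-SVP less 2.4 kcal/mol, allowing 1.8 kcal/mol, that span's farthest reach from its median; what the margin covers is the shift's spread among the counted steps, not the error of either level.

For this step the rule yields -55.1 kcal/mol less 2.4 kcal/mol, that is -57.5 kcal/mol, where ωB97M-V/def2-TZVP gives -56.8 kcal/mol, 0.7 kcal/mol away, inside the margin.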